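How do the two ring closures open to the diazo ester `COC(=O)[CH:7]=[N+:5]=[N-:9]` and the alkyne `CC[C:2]#[C:3]C` compare at their transition states?

Both paths start from these same two molecules, and both build a ring from the same five atoms: C7, N5 and N9 of the diazo unit, and C2 and C3 of the alkyne. In the diazo ester, C7 carries a hydrogen and the ester group, N5 stands in the middle of the chain with a positive formal charge, and N9 is the end atom with a negative formal charge. In the alkyne, C2 carries the ethyl group and C3 the methyl group. Two bonds form on each path, C7-N5 drops to a single bond, and C2-C3 ends as the ring's carbon-carbon double bond. The formal charges are gone from both products, and C7 keeps its hydrogen and its ester group in each.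

The fork lies in which alkyne carbon meets which end of the chain. Path 2 is drawn as `COC(=O)[CH:7]=[N+:5]=[N-:9].CC[C:2]#[C:3]C>>CC[C:2]1=[C:3](C)[N:9]=[N:5][C@H:7]1C(=O)OC`. Here C7-C2 forms at the carbon with the ethyl group, and N9-C3 forms at the carbon with the methyl group. The ring of the product `CC[C:2]1=[C:3](C)[N:9]=[N:5][C@H:7]1C(=O)OC` runs C7, C2, C3, N9, N5 and back to C7. Path 1 is drawn as `COC(=O)[CH:7]=[N+:5]=[N-:9].CC[C:2]#[C:3]C>>CC[C:2]1=[C:3](C)[C@@H:7](C(=O)OC)[N:5]=[N:9]1`. Here C7-C3 forms at the carbon with the methyl group, and N9-C2 forms at the carbon with the ethyl group. The ring of the product `CC[C:2]1=[C:3](C)[C@@H:7](C(=O)OC)[N:5]=[N:9]1` runs C7, C3, C2, N9, N5 and back to C7.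

Three questions are open. How long are the new bonds at each transition state? What barrier does each path have? Does any gap separate the two paths?

Path 2 comes first. Its reacting atoms form a ring of five atoms, and the carbonyl group on C7 is s-trans. The calculation finds lengths of 2.27 Å for C7-C2 and 2.22 Å for N9-C3 at the transition state of path 2. Bond orders are Wiberg bond orders in the IAO basis, at B3LYP-D3(BJ)/def2-SVP. How far has each new bond come on that scale? C7-C2 has made 30% of its change in bond order at the transition state of path 2, and N9-C3 has made 27% of its change in bond order.

Path 1 also has a ring of five reacting atoms and an s-trans carbonyl group on C7. The optimised structure has lengths of 2.28 Å for C7-C3 and 2.20 Å for N9-C2 at the transition state of path 1. Here C7-C3 has made 29% of its change in bond order, and N9-C2 has made 28% of its change in bond order.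

Now the barriers. The setting, unless another is named: electronic energy, ωB97M-V/def2-TZVP//B3LYP-D3(BJ)/def2-SVP, the gas phase, with a barrier measured from the separated molecules. Set side by side, the barrier in electronic energy above the separated molecules at ωB97M-V/def2-TZVP//B3LYP-D3(BJ)/def2-SVP in the gas phase on path 1, 21.4 kcal/mol, and that on path 2, 21.3 kcal/mol, are about the same. What gap does that leave? The barrier in electronic energy above the separated molecules at ωB97M-V/def2-TZVP//B3LYP-D3(BJ)/def2-SVP in the gas phase of path 2 and that of path 1 lie 0.1 kcal/mol apart, which counts as about the same. For the verdict, path 2 and path 1 lie too close to name a winner.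

The transition states themselves remain, one question at a time. Where do they stand along the two paths? The transition state is early in both paths. How do the two new bonds of path 1 compare? C7-C3 and N9-C2 are about equally far along at the transition state of path 1. What of the two products? The reaction energy in electronic energy between the separate, relaxed molecules of the two sides at ωB97M-V/def2-TZVP//B3LYP-D3(BJ)/def2-SVP in the gas phase on path 1, -48.5 kcal/mol, and that on path 2, -48.3 kcal/mol, are about the same. And how do the barriers look at the level of the geometries? The barrier in electronic energy above the separated molecules at B3LYP-D3(BJ)/def2-SVP in the gas phase on path 1, 17.0 kcal/mol, and that on path 2, 16.9 kcal/mol, are about the same.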